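`O=C(c1cc(S(=O)(=O)N2CCOCC2)c(cc1)C)[NH:8][C@H:1]1[C@@H:9]([CH3:5])[CH2:6][CH2:2][CH2:4][C@H:7]1[CH3:3]`

We begin with the groups on the ring: the amide nitrogen N8 on C1, with methyl C5 on C9 and methyl C3 on C7 beside it, all on one face, and the benzene ring, sulfonyl group and morpholine out past the carbonyl. On the board we draw the whole molecule: `O=C(c1cc(S(=O)(=O)N2CCOCC2)c(cc1)C)[NH:8][C@H:1]1[C@@H:9]([CH3:5])[CH2:6][CH2:2][CH2:4][C@H:7]1[CH3:3]`. We read the moving part as the ring C1-C9-C6-C2-C4-C7, closed by the bond from C7 back to C1. The motion is a cyclohexane ring leaving its chair. We note where our figures come from. Behind both energies and geometries stands OrbMol v2 (a neural network potential). In the chair, N8 on C1 is axial, C5 on C9 is equatorial and C3 on C7 is equatorial.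

The forecaster, holding only the drawing and the motion, judged this starting chair the right minimum, because the flipped chair would have forced both methyls into a severe clash across the ring. N8 was still thought to carry some strain, from axial hydrogen contacts at C6 and C4 and from sitting gauche to both methyls. Plain cyclohexane served as the yardstick, and leaving the chair was expected to swing N8 outward and ease those contacts, pointing to slightly lower values. Against that, the forecaster saw crowded torsions around C1-C9 and C1-C7, where eclipsing pushed a methyl toward the amide, and a twist-boat tended to leave one methyl pseudo-axial. These effects were judged to nearly cancel, with a small net relief, as the ring could choose a twist that put N8 in an isoclinal, less hindered position. The remote aryl, sulfonyl and morpholine groups were dismissed as spectators, though the amide might rotate a little. The forecast settled on a barrier slightly under the parent value and a twist-boat also somewhat under the parent gap.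

Now we follow the ring through the calculation. The ring starts as a chair and ends as a twist-boat. The total pucker of the ring goes from 0.57 Å in the chair to 0.58 Å in the transition state and to 0.78 Å in the twist-boat. Gas-phase electronic energy is meant, counted from the first minimum, if nothing else is said. The path crosses a saddle point 10.4 kcal/mol above the start in electronic energy and carries a barrier of 10.5 kcal/mol in free energy at 298 K, Grimme's treatment of low modes. The path started from a single starting conformer. For the barrier in electronic energy the guess was 10.0 kcal/mol, 0.4 kcal/mol too low. Counted from the start, the final form is 6.4 kcal/mol higher in electronic energy. The free energy of the step at 298 K comes to 6.9 kcal/mol. The guess for end minus start in electronic energy, 4.5 kcal/mol, came out 1.9 kcal/mol too low. We also write on the board a barrier of 4.0 kcal/mol in electronic energy for the way back. We add one line on the method. The potential approximates ωB97M-V with def2-TZVPD. A chair with an axial group need not be the lower of the ring's two chairs. The inverted chair lies beyond this step and was not computed.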